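`[CH2:7]=[O+:3][O-:5].CC(C)(C)[CH:2]=[CH2:1]>>CC(C)(C)[CH:2]1[CH2:7][O:3][O:5][CH2:1]1`

`[CH2:7]=[O+:3][O-:5].COc1cccc([CH:2]=[CH2:1])c1>>COc1cccc([CH:2]2[CH2:7][O:3][O:5][CH2:1]2)c1`

Taken from left to right as drawn, the one reaction is a 1,3-dipolar cycloaddition of a carbonyl oxide to an alkene and so is the other.

The tert-butyl member and the 3-methoxyphenyl member differ in one group, the group on C2: a tert-butyl group in the one, a 3-methoxyphenyl group in the other. On the left-hand side of each stand two molecules: the same carbonyl oxide, with C7 doubly bonded to O3, a positive charge on O3 and a negative charge on O5, and an alkene with a double bond between C1 and C2. On the right-hand side of each stands one neutral molecule, which holds a five-membered ring of three carbons and two oxygens. The ring runs from C2 to C7, O3, O5 and C1 and closes back on C2. Two new bonds stand there that the left-hand side lacks: C7-C2 and O5-C1. C7-O3 drops to a single bond, and C2-C1 drops to a single bond. The changed group sits on C2, an atom whose bonds change, on both sides: on an alkene carbon at the left, on a ring carbon at the right. In the tert-butyl member, the atom bonded to C2 is a carbon bearing three methyl groups. In the 3-methoxyphenyl member, it is a carbon of a benzene ring, and the methoxy group sits further off, with one ring carbon between its own ring carbon and that atom.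

Two reaction energies within 1.0 kcal/mol of each other are too close to call; otherwise the more negative one is named as the lower; one definition serves both members: right-hand side less left-hand side, taken between the separate, relaxed molecules of the two sides; reactants and products keep their gas-phase structures, and the solvent model is applied to these in a single-point calculation; what is compared throughout is the electronic reaction energy at B3LYP-D3(BJ)/def2-SVP. In the gas phase the reaction energy of the tert-butyl member is -66.7 kcal/mol and that of the 3-methoxyphenyl member -65.4 kcal/mol, so that the tert-butyl member lies 1.3 kcal/mol lower. The tert-butyl member has a reaction energy of -64.8 kcal/mol in a conductor-like polarizable continuum model of toluene, the 3-methoxyphenyl member one of -62.8 kcal/mol, so that the tert-butyl member lies 2.0 kcal/mol lower. The difference, the 3-methoxyphenyl member's reaction energy less the tert-butyl member's, is itself a reaction energy: that of a formal exchange, the 3-methoxyphenyl member's reaction run forwards and the tert-butyl member's run backwards. As the medium changes, the tert-butyl member's reaction energy shifts by +1.9 kcal/mol, the 3-methoxyphenyl member's by +2.6 kcal/mol; the difference was +1.3 kcal/mol and becomes +2.0 kcal/mol: a change of 0.7 kcal/mol. For 196 pairs from 175 reactions of the class, a pair's difference changes by a median of 0.3 kcal/mol, against 2.3 kcal/mol for a reaction energy alone, both as sizes; in eight pairs out of ten the change is 0.6 kcal/mol or less; of 136 pairs with a lower member in the gas phase, that member is still the lower in the conductor-like model of toluene in 130, the other one in none, and the call is too close in 6; that count includes this pair. If the pair is a new one of this class, no correction is applied: the difference in the gas phase is taken over in the conductor-like model of toluene, and eight times out of ten that misses by 0.6 kcal/mol or less; the ranking is kept in 130 of 136 ranked pairs; the 0.3 kcal/mol of a difference compares with 2.3 kcal/mol for a reaction energy on its own: at least double; the accuracy of the continuum model is not what these counts test. For this pair the rule is off by 0.7 kcal/mol, a miss outside the 0.6 kcal/mol that covers eight pairs in ten; and the tert-butyl member keeps the lower reaction energy from the gas phase to the conductor-like model of toluene.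

How often such an estimate holds was counted on some computed cases of the class; for further cases it may hold less often.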